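`COC/[N:7]=[C:2](\C)[O:8][C:1](C)=O`

N7-C1 has to form and O8-C1 has to break: the acetyl carbon C1 moves from O8 to N7. In the same step C2-O8 rises to a double bond and C2-N7 drops to a single bond. The methoxymethyl member runs as `COC/[N:7]=[C:2](\C)[O:8][C:1](C)=O>>COC[N:7]([C:2](C)=[O:8])[C:1](C)=O`. Its partner in this comparison starts from `COC(=O)c1ccc(/N=C(\C)OC(C)=O)cc1`, and the two reactions differ in one place only.

That place is N7 itself, where the methoxymethyl group gives way to a 4-(methoxycarbonyl)phenyl group. The varied group therefore stands directly on an atom that gains a bond. A sceptic has several things to settle before saying anything about this group. Does the barrier move at all? If it does, does the new bond on N7 look any different at the transition state? What happens at O8-C1, the bond that joins C1 to the oxygen? And where does the step end?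

An energy needs a definition before it can mean anything: unless something else is named, an energy here is an electronic energy at ωB97M-V/def2-TZVP on geometries from B3LYP-D3(BJ)/def2-SVP in the gas phase, and a barrier is counted from the reactant at its lowest located minimum. Now the barrier itself. From the methoxymethyl member to the 4-(methoxycarbonyl)phenyl member the barrier in electronic energy above the reactant at its lowest located minimum at ωB97M-V/def2-TZVP//B3LYP-D3(BJ)/def2-SVP in the gas phase goes up by 2.5 kcal/mol, from 18.2 kcal/mol to 20.7 kcal/mol.

That figure covers the step as a whole. What has to be known next is what each bond is doing at the saddle point, and a measure of progress is needed for that: by bond order is meant the Wiberg bond order in the IAO basis, at B3LYP-D3(BJ)/def2-SVP.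

Start at N7, where the group sits, with the forming bond N7-C1. Has the exchange of groups moved it? The two members are about the same in the N7-C1 distance and the share of its change in bond order that N7-C1 has made, all at the transition state.

The other bond to examine is O8-C1. How long is it at the saddle point? O8-C1 at the transition state of the 4-(methoxycarbonyl)phenyl member, 1.78 Å, is longer than that bond at the transition state of the methoxymethyl member, 1.74 Å. Length alone leaves a question open: how much of its change in bond order has this bond made? The share of its change in bond order that O8-C1 has made at the transition state of the methoxymethyl member, 45%, is smaller than that at the transition state of the 4-(methoxycarbonyl)phenyl member, 52%.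

Where does each saddle point sit on the path as a whole? The transition state is central in both members.

Both products carry two acetyl groups on N7, beside the varied group. What separates these products from their reactants in energy? The reaction energy in electronic energy between the separate, relaxed molecules of the two sides at ωB97M-V/def2-TZVP//B3LYP-D3(BJ)/def2-SVP in the gas phase for the methoxymethyl member, -17.6 kcal/mol, is lower than that for the 4-(methoxycarbonyl)phenyl member, -11.0 kcal/mol.

One check remains, on the method itself. What do the two barriers look like when the energy comes from the method that produced the geometries? The barrier in electronic energy above the reactant at its lowest located minimum at B3LYP-D3(BJ)/def2-SVP in the gas phase for the methoxymethyl member, 16.4 kcal/mol, is lower than that for the 4-(methoxycarbonyl)phenyl member, 17.8 kcal/mol.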